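`COC(=O)[C:5]1=[C:1](C)[CH2:7][S:2](=O)(=O)[CH2:6]1>>COC(=O)[C:5]([C:1](C)=[CH2:7])=[CH2:6].O=[S:2]=O`

`COC(=O)O[C:5]1=[C:1](C)[CH2:7][S:2](=O)(=O)[CH2:6]1>>COC(=O)O[C:5]([C:1](C)=[CH2:7])=[CH2:6].O=[S:2]=O`

One class holds both reactions shown: taken from left to right as drawn, either one is a cheletropic loss of sulfur dioxide from a 3-sulfolene to a diene.

The one change between the two structures is the group on C5: the methoxycarbonyl member has its carbonyl carbon bonded directly to C5, and in the methoxycarbonyloxy member an oxygen atom links that carbonyl carbon to C5. The rest of the drawing is common to both. On the left-hand side of each reaction stands a single molecule, a five-membered ring of four carbons and one sulfur. Going round it: S2, C6, C5, C1, C7, back to S2, with a double bond between C1 and C5 and two oxygens on S2. On the right-hand side stand two molecules: sulfur dioxide, which is S2 with its two oxygens, and an open-chain diene running C6, C5, C1, C7. The C7-S2 and C6-S2 bonds break. C7-C1 rises to a double bond, C5-C6 rises to a double bond, and C1-C5 drops to a single bond. The changed group stands on C5 on both sides, and C5 is itself an atom whose bonds change. On the left it is a ring carbon next to C6, which carries the bond to S2; on the right it is an inner carbon of the diene, bonded to C1 and C6.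

Lower means more negative or less positive, and a lower member is named only where the two differ by more than 1.0 kcal/mol; right-hand side less left-hand side, taken between the separate, relaxed molecules of the two sides: that is either member's reaction energy; what is compared throughout is the electronic reaction energy in the gas phase; the structures of reactants and products were optimised once, at B3LYP-D3(BJ)/def2-SVP, and both levels use them. The methoxycarbonyl member's reaction energy at B3LYP/def2-SVP amounts to 6.3 kcal/mol, the methoxycarbonyloxy member's to 2.1 kcal/mol: a difference of 4.2 kcal/mol, and the methoxycarbonyloxy member lies lower. The methoxycarbonyl member has a reaction energy of 12.8 kcal/mol at B3LYP-D3(BJ)/def2-SVP, the methoxycarbonyloxy member one of 8.6 kcal/mol; the difference comes to 4.2 kcal/mol, and the lower value belongs to the methoxycarbonyloxy member. The methoxycarbonyloxy member's reaction energy less the methoxycarbonyl member's equals the energy of an exchange on paper, in which the methoxycarbonyloxy member's reaction runs forwards and the methoxycarbonyl member's backwards. The methoxycarbonyl member's reaction energy shifts by +6.5 kcal/mol between B3LYP/def2-SVP and B3LYP-D3(BJ)/def2-SVP; the methoxycarbonyloxy member's shifts by +6.5 kcal/mol; the difference is -4.2 kcal/mol both times: unchanged to the tenth. For 438 counted pairs from 294 reactions of the class, the median sizes are 7.8 kcal/mol for the shift of a reaction energy and 0.4 kcal/mol for the change of a difference; in eight pairs out of ten the change stays at 1.1 kcal/mol or less; ranking is possible at B3LYP/def2-SVP for 334 pairs: at B3LYP-D3(BJ)/def2-SVP the ranking comes out the same in 312, opposite in none, too close to call in 22; this pair was itself counted for the class. In the case of one more pair from this class, take the difference at B3LYP-D3(BJ)/def2-SVP to be its value at B3LYP/def2-SVP: within 1.1 kcal/mol of that value eight times out of ten; of the 334 ranked pairs the ranking survives in 312; for a single reaction energy the median shift is 7.8 kcal/mol: at least twice a difference's 0.4 kcal/mol; whether either level is right in itself, these counts do not say. The rule holds exactly here: the difference is the same to the tenth at both settings; the ranking is the same both times: the methoxycarbonyloxy member lies lower at B3LYP/def2-SVP and at B3LYP-D3(BJ)/def2-SVP.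

How often such an estimate holds was counted on some computed cases of the class; for further cases it may hold less often.

B3LYP-D3(BJ)/def2-SVP puts the reaction energies too low: on the same geometries ωB97M-V/def2-TZVP gives +21.9 kcal/mol for the methoxycarbonyl member and +19.0 kcal/mol for the methoxycarbonyloxy member.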